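Which groups sit at the reacting atoms of `FC(F)(F)[C:4]([CH:2]=[C:7]=[O:10])=[O:5].C[C:9](C(F)(F)F)=[O:3]>>C[C@@:9]1(C(F)(F)F)[O:5][C:4](C(F)(F)F)=[CH:2][C:7](=[O:10])[O:3]1`? You find a trifluoromethyl group on C4 and another on C9, and C9 also carries a methyl group. As drawn, from left to right, this step is a [4+2] cycloaddition of an alpha-oxoketene with a carbonyl compound to a 1,3-dioxin-4-one.

Start with the ketene, `[O:10]=[C:7]=[CH:2][C:4](=[O:5])C(F)(F)F`, and read along its chain. O5 is double-bonded to C4, and C4 is joined by a single bond to C2. C2 bears one hydrogen and is double-bonded to C7, and C7 is double-bonded to O10. What does C7 carry besides? Nothing: its two double bonds are all it has. Now take the partner, `C[C:9](=[O:3])C(F)(F)F`. It is a ketone, with C9 as its carbonyl carbon and O3 as its carbonyl oxygen, and those are the two atoms it brings to the reaction.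

Which atoms meet? The two ends of the chain, O5 and C7, each find one atom of the ketone. O5-C9 forms, joining the oxygen of the chain to the carbonyl carbon, and C7-O3 forms, joining the ketene carbon to the carbonyl oxygen. So two bonds form, and no atom leaves either molecule.

What becomes of the double bonds? Along the chain, O5-C4 drops to a single bond, C4-C2 rises to a double bond, and C2-C7 drops to a single bond. In the ketone, C9-O3 drops to a single bond.

The product holds a new six-membered ring with two oxygens, O3 and O5, both on C9. C9 now bears four different groups, which makes it a stereocentre, and the ring has a carbon-carbon double bond between C4 and C2 and a carbonyl group at C7.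

Geometries from B3LYP-D3(BJ)/def2-SVP; on them electronic energies in the gas phase, barriers from the complex of the two partners. From the separated molecules this step's barrier at B3LYP/def2-SVP reads 1.9 kcal/mol; they first bind to a complex 4.9 kcal/mol below them, and from that complex the barriers here are counted. The depth of the complex is no sharp number here: in a double-zeta basis close partners borrow each other's basis functions, and that lowers both the complex and the transition state by a few kcal/mol against the separated molecules. Between B3LYP/def2-SVP and B3LYP-D3(BJ)/def2-SVP this step's barrier moves by -1.4 kcal/mol: from 6.8 kcal/mol to 5.4 kcal/mol. Its class, 248 steps computed alike, has a median of -0.7 kcal/mol for that change, with eight of ten from -1.7 kcal/mol to +1.4 kcal/mol: this step lies inside that span. A next step of this class computed alike: its barrier at B3LYP/def2-SVP plus the class's median, give or take 2.1 kcal/mol, is what to expect at B3LYP-D3(BJ)/def2-SVP: it held in eight of ten or more of these steps. For this step the sum is 6.1 kcal/mol and the barrier at B3LYP-D3(BJ)/def2-SVP 5.4 kcal/mol: 0.7 kcal/mol apart, within the allowance; with nothing added the two barriers lie 1.4 kcal/mol apart; this step is itself among the 248 steps counted.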